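Which bonds change in the step `C[C:2](O)(O)[CH2:7][OH:3]>>C[CH:2](O)O.[O:3]=[CH2:7]`, and what barrier does it carry?

The ring of atoms in which the bonds change has four members at the saddle point: C2, C7, O3 and H3. Sorted by what happens to the bonds, this step stands with steps that start from one molecule, from two public data sets, recomputed at one level, in which likewise a carbon-hydrogen bond forms, a carbon-carbon bond breaks, a hydrogen-oxygen bond breaks and a carbon-oxygen single bond becomes a double bond. The class takes in which changing bonds share an atom and leaves out all else in a structure; in size the members go up to 10 non-hydrogen atoms.

The reactant, propane-1,2,2-triol, is an open chain of three carbons with no double bond as drawn. Its middle carbon, C2, carries a methyl group and two hydroxy groups and is joined by a single bond to C7. C2 has no hydrogen of its own: its four bonds go to two carbons and two oxygens. C7 is the methylene carbon at the end of the chain, with two hydrogens, and it bears the oxygen O3, which carries H3. C2 and O3 are both bonded to C7, and neither is bonded to the other. The step starts from one molecule and ends in two. The O3-H3 bond breaks and the C2-H3 bond forms. The C2-C7 bond breaks, and the chain parts between its middle carbon and its hydroxymethyl end. The C7-O3 bond rises to a double bond. Of the products, ethane-1,1-diol has a hydrogen on C2 where the reactant had C7, and formaldehyde is C7 with its two hydrogens, doubly bonded to O3, which now bears no hydrogen.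

The two barriers told here count from the minimum at the reactant end of the path; in this class one molecule passes through the saddle point; all at B3LYP-D3(BJ)/def2-SVP, geometries and harmonic frequencies too, as an ideal gas at 298.15 K and 1 atm. A free energy of activation holds more than the electronic barrier: the changes in zero-point energy and thermal enthalpy, and the entropy change times minus the temperature. This step has an electronic barrier of 96.4 kcal/mol; in free energy it stands at 90.0 kcal/mol: a correction of -6.4 kcal/mol. By itself the entropy term is -1.4 kcal/mol: on one molecule's way to the saddle point, translation and nearly all rotation stay as they were. 191 steps of the class are counted: their median correction is -5.2 kcal/mol, and four of five run from -6.4 kcal/mol to -3.9 kcal/mol; this step's correction lies at the lower end of that range. On a further step of the class take 5.2 kcal/mol off the electronic barrier and keep a margin of 1.3 kcal/mol: that held in at least four of five counted steps. Here: 96.4 kcal/mol less 5.2 kcal/mol leaves 91.2 kcal/mol, against 90.0 kcal/mol computed: 1.2 kcal/mol apart, inside the margin.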